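Which bonds change in the step `N#Cc1cccc([N:1]=[N+:4]=[N-:5])c1.C[C:9]([N+](=O)[O-])=[CH2:3]>>C[C@:9]1([N+](=O)[O-])[N:1](c2cccc(C#N)c2)[N:4]=[N:5][CH2:3]1`, and how high is its barrier?

On the left, the azide `N#Cc1cccc([N:1]=[N+:4]=[N-:5])c1` carries its chain of three nitrogens on a benzene ring, and the cyano group stands meta to that chain. N1 is the nitrogen bonded to the ring, N4 is the central nitrogen with a formal positive charge, and N5 is the terminal nitrogen with a formal negative charge. As drawn, N1 and N4 share a double bond, and N4 and N5 share another. The partner `[CH2:3]=[C:9](C)[N+](=O)[O-]` is an alkene. C9 is its substituted carbon and bears a methyl group and a nitro group, while C3 is its methylene end and carries two hydrogens. The groups next to the reacting atoms are therefore the aryl ring on N1 and the methyl and nitro groups on C9.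

On the right, `C[C@@:9]1([N+](=O)[O-])[CH2:3][N:5]=[N:4][N:1]1c1cccc(C#N)c1` holds both partners in one five-membered triazoline ring. Read round this ring, the atoms are C9, N1, N4, N5 and C3, and C3 closes back onto C9. Every atom on the left is found on the right, so the product is a one-to-one adduct. N1, the nitrogen with the aryl ring, is joined to C9, the carbon with the nitro group, and N5 is joined to the methylene end.

The bonds can now be read off. N1-C9 forms and N5-C3 forms, both in the same step. N1-N4 drops to a single bond. C9-C3 drops to a single bond. N4-N5 is drawn double on both sides of the arrow. The formal charges on N4 and N5 are gone from the product, N1 now has three single bonds, and C9 carries four different groups: methyl, nitro, N1 and C3. The cyano group, the nitro group and the benzene ring keep all their bonds. In the calculation, the reacting atoms N1, N4, N5, C3 and C9 form a ring of five atoms at the saddle point.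

Energies are electronic, at B3LYP-D3(BJ)/def2-SVP; the barrier is counted from the complex of the two partners; each number in a solvent rests on single points at the gas-phase geometries and is set against the gas phase; 0.5 kcal/mol or less counts as about the same. For this step the calculation finds a barrier of 19.1 kcal/mol in the gas phase. In the conductor-like model acetonitrile raises the barrier by 0.4 kcal/mol and toluene raises it by 0.3 kcal/mol: both count as about the same as in the gas phase. In SMD acetonitrile lowers the barrier by 0.4 kcal/mol and toluene lowers it by 0.8 kcal/mol: the first counts as about the same as in the gas phase. For toluene SMD leaves the barrier 1.1 kcal/mol below the conductor-like model's, the larger of the two gaps between the models. By charge is meant the IAO charge. The labelled atoms are N1, N4 and N5 of the azide and C9 and C3 of the alkene: N1-C9 forms, N5-C3 forms, N1-N4 drops to a single bond and C9-C3 drops to a single bond. Signs aside, the labelled atoms bear 0.22 e less charge at the transition state than at the reactant end of the path. Of every 100 of the 7,221 steps computed alike whose labelled atoms bear over 0.10 e less charge, signs aside, at the transition state, acetonitrile in the conductor-like model lowers the barrier in 31, leaves it about the same in 37 and raises it in 32: this step is one of the 37 with about the same barrier; in SMD acetonitrile leaves this step's barrier about the same.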